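`C[C@@H:5]1[CH:7]=[C:1](c2cccc(F)c2)[CH2:3][S:2]1(=O)=O`

S2 carries two oxygen atoms and stands in a five-membered ring between C5 and C3 in `C[C@@H:5]1[CH:7]=[C:1](c2cccc(F)c2)[CH2:3][S:2]1(=O)=O`. C5 bears a methyl group and one hydrogen, whereas C3 is a methylene carbon. The remaining ring atoms are C7, which bears one hydrogen and is attached to C5, and C1, which is attached to C3 and carries a fluorophenyl group; the double bond of the ring lies between C7 and C1. The reaction as drawn is `C[C@@H:5]1[CH:7]=[C:1](c2cccc(F)c2)[CH2:3][S:2]1(=O)=O>>C/[CH:5]=[CH:7]/[C:1](c1cccc(F)c1)=[CH2:3].O=[S:2]=O`. As drawn, from left to right, this step is a cheletropic loss of sulfur dioxide from a 3-sulfolene to a diene. The bonds C5-S2 and C3-S2 break in the same step. C5-C7 rises to a double bond, C1-C3 rises to a double bond, and C7-C1 drops to a single bond. The sulfur atom departs with its two oxygen atoms as `O=S=O`, and the four carbon atoms of the ring remain in the diene `C=C(/C=C/C)c1cccc(F)c1`.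

The saddle point and the minima on both sides were optimised at B3LYP-D3(BJ)/def2-SVP in the gas phase; every other level named below is a single point on those structures. How high is the barrier for this step, what reaction energy separates the two sides, and how far do these numbers differ from level to level? The level is B3LYP-D3(BJ)/def2-SVP in the gas phase and the energies are given in electronic energy, unless something else is named; a barrier is counted from the reactant at its lowest located minimum. The calculation starts from a barrier in electronic energy above the reactant at its lowest located minimum at B3LYP-D3(BJ)/def2-SVP in the gas phase that comes to 19.4 kcal/mol. Beside it stands a reaction energy of 10.1 kcal/mol in electronic energy between the separate, relaxed molecules of the two sides at B3LYP-D3(BJ)/def2-SVP in the gas phase.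

Two of the other levels share one functional and differ in basis set. The first of these two supplies a barrier in electronic energy above the reactant at its lowest located minimum at M06-2X/6-311+G(d,p)//B3LYP-D3(BJ)/def2-SVP in the gas phase that comes to 27.0 kcal/mol. For the two sides it supplies a reaction energy of 14.7 kcal/mol in electronic energy between the separate, relaxed molecules of the two sides at M06-2X/6-311+G(d,p)//B3LYP-D3(BJ)/def2-SVP in the gas phase. Set against the starting level, going from B3LYP-D3(BJ)/def2-SVP to M06-2X/6-311+G(d,p)//B3LYP-D3(BJ)/def2-SVP, in electronic energy in the gas phase, raises the barrier, counted from the reactant at its lowest located minimum, by 7.6 kcal/mol. The second basis set yields a barrier in electronic energy above the reactant at its lowest located minimum at M06-2X/6-31G(d)//B3LYP-D3(BJ)/def2-SVP in the gas phase that comes to 29.4 kcal/mol. Its value for the two sides is a reaction energy of 17.1 kcal/mol in electronic energy between the separate, relaxed molecules of the two sides at M06-2X/6-31G(d)//B3LYP-D3(BJ)/def2-SVP in the gas phase. For this level, going from B3LYP-D3(BJ)/def2-SVP to M06-2X/6-31G(d)//B3LYP-D3(BJ)/def2-SVP, in electronic energy in the gas phase, raises the barrier, counted from the reactant at its lowest located minimum, by 10.0 kcal/mol. What remains is the level with another functional and another basis set. There the saddle point stands at a barrier in electronic energy above the reactant at its lowest located minimum at ωB97M-V/def2-TZVP//B3LYP-D3(BJ)/def2-SVP in the gas phase that comes to 32.3 kcal/mol. The two sides are separated by a reaction energy of 18.0 kcal/mol in electronic energy between the separate, relaxed molecules of the two sides at ωB97M-V/def2-TZVP//B3LYP-D3(BJ)/def2-SVP in the gas phase. Finally, going from B3LYP-D3(BJ)/def2-SVP to ωB97M-V/def2-TZVP//B3LYP-D3(BJ)/def2-SVP, in electronic energy in the gas phase, raises the barrier, counted from the reactant at its lowest located minimum, by 13.0 kcal/mol.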